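`[H]/[N:7]=[CH:4]/[C:3](O)=[C:5](\N)O`

Groups on the reacting atoms, as drawn: C5 carries a hydroxyl group and an amino group, its double-bond partner C3 carries a hydroxyl group, and C4, bonded to C3, carries H4 and the imine nitrogen N7, which bears one hydrogen of its own: `[H]/[N:7]=[CH:4]/[C:3](O)=[C:5](\N)O>>N[CH:5](O)[C:3](O)=[C:4]=[NH:7]`. This step is classed by the bonds that change in it: a carbon-hydrogen bond forms, a carbon-hydrogen bond breaks, a carbon-carbon single bond becomes a double bond and a carbon-carbon double bond becomes a single bond; the other members are steps that start from one molecule, taken from a public data set and computed anew, that share this pattern. The class takes in which changing bonds share an atom and leaves out all else in a structure; in size the members go up to 8 non-hydrogen atoms. The reactant is an open chain of three carbons, seven non-hydrogen atoms in all, with an imine and an enol in the one molecule. C4 and C5 share no bond; both are bonded to C3. H4 is the one atom that changes partners: C4-H4 breaks and C5-H4 forms. Between the carbons, C5-C3 drops to a single bond and C3-C4 rises to a double bond. At the saddle point four of the five named atoms form a ring, and the other labelled atom lies outside it. The product is a ketenimine: C4 now bears just C3 and N7, each through a double bond, and C5 is a saturated carbon bearing the former H4, the amino group, the hydroxyl group and C3. Both barriers are electronic energies in the gas phase, counted from the minimum at the reactant end of the path, on geometries from B3LYP-D3(BJ)/def2-SVP. From B3LYP-D3(BJ)/def2-SVP to ωB97M-V/def2-TZVP this step's barrier goes from 75.5 kcal/mol to 77.7 kcal/mol: by +2.2 kcal/mol. The 194 steps of its class computed alike show +2.6 kcal/mol in the median for that change, eight of ten between +1.6 kcal/mol and +4.5 kcal/mol: this step lies inside that span. For a next step computed alike expect the barrier at ωB97M-V/def2-TZVP within 1.9 kcal/mol of its barrier at B3LYP-D3(BJ)/def2-SVP plus the class's median: eight of ten or more of the counted steps lay inside. This step's own barriers, 75.5 kcal/mol at B3LYP-D3(BJ)/def2-SVP and 77.7 kcal/mol at ωB97M-V/def2-TZVP, differ by 2.2 kcal/mol; once the median is added the distance is 0.4 kcal/mol (the sum: 78.1 kcal/mol): within the allowance. This step belongs to the 194 steps counted.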